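Read from left to right, the drawing places two cyano groups and a bromophenyl group at the atoms that change: `N#C[C:4]1=[C:8](C#N)[C@@:3]2(c3ccc(Br)cc3)[CH:5]=[CH:2][C@@H:6]1[CH2:1][CH2:9]2>>N#C[c:4]1[c:8](C#N)[c:3](-c2ccc(Br)cc2)[cH:5][cH:2][cH:6]1.[CH2:1]=[CH2:9]`. As drawn, from left to right, this step is a retro-Diels-Alder loss of an alkene from a bicyclooctadiene to an arene. The reactant has two bridgehead carbons, C3 and C6, joined by three bridges. One bridge is the pair C8 and C4, linked by a double bond, and each of these two carbons carries a cyano group. Another is the pair C5 and C2, also linked by a double bond, and each of these carbons bears one hydrogen. The remaining bridge is a saturated pair of methylene carbons, with C9 bound to C3 and C1 bound to C6. The bridgeheads differ in what they carry: C3 bears the bromophenyl group and no hydrogen, and C6 bears one hydrogen. C8 stands beside C3, and C4 stands beside C6. Two bonds break, C3-C9 and C6-C1, and these are the links between the saturated bridge and the bridgeheads. C1-C9, single as drawn, rises to a double bond, and the two methylene carbons leave as ethene. C3-C8, C3-C5, C4-C6 and C6-C2, single as drawn, gain double-bond character. C8-C4 and C2-C5 are drawn as double bonds in the reactant and as ring bonds of the arene in the product. The new ring is a benzene ring made of C3, C8, C4, C6, C2 and C5, carrying the bromophenyl group on C3 and the cyano groups on the adjacent C8 and C4. The bonds to the bromophenyl group and to the cyano groups stand outside the list of bonds that change. Barriers from the reactant at its lowest located minimum, in electronic energy, in the gas phase, on geometries optimised at B3LYP-D3(BJ)/def2-SVP. This step's barrier is 28.2 kcal/mol at B3LYP-D3(BJ)/def2-SVP and 25.7 kcal/mol at B3LYP-D3(BJ)/def2-TZVP: it moves by -2.5 kcal/mol. Among the 78 steps of its class computed alike the median move is -2.5 kcal/mol; between -2.8 kcal/mol and -2.1 kcal/mol lie eight of ten: this step lies inside that span. The barrier at B3LYP-D3(BJ)/def2-SVP with the class's median added came within 0.4 kcal/mol of the barrier at B3LYP-D3(BJ)/def2-TZVP in eight of ten or more of these steps: allow for as much on a next step of the class. Tried on this step: 25.7 kcal/mol expected, 25.7 kcal/mol found at B3LYP-D3(BJ)/def2-TZVP: off by 0.0 kcal/mol, inside the allowance. On the same geometries the more reliable ωB97M-V/def2-TZVP gives this step a barrier of 35.1 kcal/mol.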